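On seeing the two structures, the forecaster thought of a cycloaddition in which the two ends of the diazo unit add across the triple bond. The drawn structures give the frame for that reading: partner A is `CC[C:9](=[N+:8]=[N-:2])C(=O)OC`, which bears N2, N8 and C9, and partner B is `[CH:3]#[C:1]C(F)(F)F`, which bears C1 and C3. The whole change, with its atom labels, is `CC[C:9](C(=O)OC)=[N+:8]=[N-:2].FC(F)(F)[C:1]#[CH:3]>>CC[C@:9]1(C(=O)OC)[N:8]=[N:2][CH:3]=[C:1]1C(F)(F)F`. C9 carries an ethyl group and an ester group, and C1 carries the trifluoromethyl group, while C3 bears a hydrogen atom. Two new bonds are needed, C9-C1 forms and N2-C3 forms, and the product `CC[C@]1(C(=O)OC)N=NC=C1C(F)(F)F` holds a ring made of these carbon and nitrogen atoms.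

The forecaster reasoned that the ester group on the diazo carbon would deplete the dipole of electrons and make it a weaker nucleophile. It reasoned that the trifluoromethyl group would leave the alkyne short of electrons as well. Two partners of this kind should be mismatched in their frontier orbitals, and the forecaster expected a barrier toward the upper side for this class of reaction. On geometry, the forecaster assumed that the carbon end of the dipole would be the more nucleophilic terminus and the terminal nitrogen the less reactive one. The bond from the diazo carbon to the alkyne was therefore expected to be the more developed at the saddle point, and the bond from nitrogen was expected to stay longer. The forecaster judged that neither bond would be far along and that the ring would not yet have flattened toward the product. With a barrier that it thought moderately demanding, the forecaster concluded that the transition state would be central.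

The calculation starts with the geometry of the saddle point, where the reacting atoms form a ring of five atoms, the ester carbonyl group lies s-trans to the reacting C9-N8 double bond, and the vibrational analysis has a single imaginary frequency of 414i cm-1. In that motion C9-C1 makes up 48% of the stretching of the two forming bonds in the imaginary mode, and N2-C3 makes up 52% of the stretching of the two forming bonds in the imaginary mode. The optimised structure has a C9-C1 distance of 2.29 Å at the transition state. For the carbon-carbon contact, the forecast of 2.22 Å for C9-C1 is 0.07 Å shorter than the calculated value and counts as a hit. The nitrogen end of the dipole stands at an N2-C3 distance of 2.21 Å. The forecast of 2.50 Å for N2-C3 is 0.29 Å longer than the calculated value. The guess that N2-C3 would stay longer than C9-C1 does not hold. For scale, the path ends with a C9-C1 distance of 1.50 Å at the product end of the path and an N2-C3 distance of 1.43 Å.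

How the electrons have moved at this geometry is the next question, and it needs a convention: bond orders are Wiberg bond orders in the IAO basis and charges are IAO charges, at B3LYP-D3(BJ)/def2-SVP. By this count, the bond order of C9-C1 at the transition state, 0.28, and that of N2-C3, 0.30, are about the same. The bonds inside the two partners respond as well, with C9-N8 with a bond order of 1.26 at the transition state, N8-N2 with a bond order of 2.30 and C1-C3 with a bond order of 2.52. Set against the whole change of each bond, C9-C1 has made 28% of its change in bond order, and N2-C3 has made 27% of its change in bond order. The computed measure of balance between the changing bonds is a synchronicity of 0.97 at the transition state, and along the path the bonds change in one stage. On the place of the saddle point along the path, the blind forecast that the transition state would be central does not hold: this is an early transition state.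

The orbitals and charges of the two molecules come next. In the computed frontier orbitals, the gap from the HOMO of partner A to the LUMO of partner B at B3LYP-D3(BJ)/def2-SVP, 6.1 eV, is smaller than the gap from the HOMO of partner B to the LUMO of partner A at B3LYP-D3(BJ)/def2-SVP, 7.1 eV. The flow of charge at the saddle point has a direction: partner A has given up 0.15 e of charge at the transition state. Atom by atom, the dipole goes from C9 with a charge of -0.12 e at the reactant end of the path to C9 with a charge of -0.02 e at the transition state. On the alkyne, the calculation finds C1 with a charge of -0.09 e at the reactant end of the path and C1 with a charge of -0.14 e at the transition state.

The height of the climb remains, and here a convention for energies is needed: what follows is electronic energy at ωB97M-V/def2-TZVP on geometries from B3LYP-D3(BJ)/def2-SVP in the gas phase wherever nothing else is named, with each barrier counted from the complex of the two partners. The ring closure comes out with a -48.6 kcal/mol reaction energy in electronic energy between the minima at the two ends of the path at ωB97M-V/def2-TZVP//B3LYP-D3(BJ)/def2-SVP in the gas phase. A continuum of solvent can be laid over the same structures: going from the gas phase to a conductor-like polarizable continuum model of acetonitrile at B3LYP-D3(BJ)/def2-SVP, in electronic energy, raises the barrier, counted from the separated molecules, by 1.4 kcal/mol. With the other model of the same solvent, going from the gas phase to the SMD (solvation model based on density) continuum model of acetonitrile at B3LYP-D3(BJ)/def2-SVP, in electronic energy, moves the barrier, counted from the separated molecules, by 0.5 kcal/mol, which counts as about the same. The choice of functional and basis set can be varied too, and keeping the structures of the saddle point and of the minima on both sides as B3LYP-D3(BJ)/def2-SVP gave them, the barrier in electronic energy above the complex of the two partners in the gas phase is 15.7 kcal/mol at B3LYP-D3(BJ)/def2-SVP, 14.8 kcal/mol at B3LYP-D3(BJ)/6-31G(d), 15.8 kcal/mol at PBE0-D3(BJ)/def2-TZVP, 18.4 kcal/mol at ωB97X-D/6-311+G(d,p) and 17.8 kcal/mol at ωB97M-V/def2-TZVP. As to that final figure, the blind forecast of 16.0 kcal/mol for the barrier in electronic energy above the complex of the two partners at ωB97M-V/def2-TZVP//B3LYP-D3(BJ)/def2-SVP in the gas phase lies 1.8 kcal/mol under the calculated value and counts as a hit.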